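`O=C(C(F)(F)F)[C:9](COC/[CH:1]=[CH:4]/[CH:5]=[CH2:8])=[CH2:3]`

Which bonds among C1, C3, C4, C5, C8 and C9 have to be made or broken in `O=C(C(F)(F)F)[C:9](COC/[CH:1]=[CH:4]/[CH:5]=[CH2:8])=[CH2:3]>>O=C(C(F)(F)F)[C@@:9]12COC[C@H:1]1[CH:4]=[CH:5][CH2:8][CH2:3]2`?

As drawn, from left to right, this step is an intramolecular Diels-Alder reaction.

Two bonds form: C8-C3 and C1-C9. Both are new on the product side. No bond breaks outright. C3-C9 drops to a single bond, and so do C4-C1 and C8-C5, while C5-C4 rises to a double bond.

What is the molecule on the left? It is one open chain. At one end lies a conjugated diene, running through C1, C4, C5 and C8, with C8 as a methylene end. At the other end stands C9, joined by a double bond to the methylene carbon C3. A tether of three atoms links C9 to C1: a methylene group, the ether oxygen and a second methylene group.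

What is the molecule on the right? It is a bicycle, with a six-membered ring of carbon atoms and a five-membered ring that holds the oxygen. The two rings share C1-C9. The one double bond left in the carbon ring is C5-C4, and C8 and C3 are now neighbouring methylene groups.

What sits at the four carbons that gain a bond? C9 bears a carbonyl group, which carries a trifluoromethyl group, and one methylene group of the tether; it has no hydrogen. C1 bears one hydrogen and the other methylene group of the tether. C3 and C8 each bear two hydrogens.

Reaction energies are differences between the reactant and the product, each at its lowest located minimum; one set of geometries, optimised at B3LYP-D3(BJ)/def2-SVP, serves both levels; the energies are electronic, in the gas phase.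

The reaction energy of this step is -26.9 kcal/mol at M06-2X/def2-TZVP, -30.7 kcal/mol at ωB97M-V/def2-TZVP; that is a shift of -3.8 kcal/mol.

Among the 360 steps counted for this class, the shift has a median of -3.2 kcal/mol, eight of ten from -4.0 kcal/mol to -2.5 kcal/mol; among those counted, this step lies inside that span.

For a further step of this class, take 3.2 kcal/mol off the value at M06-2X/def2-TZVP, and the result estimates its reaction energy at ωB97M-V/def2-TZVP, give or take 0.8 kcal/mol (how far the span above reaches from its median); what the margin covers is the shift's spread among the counted steps, not the error of either level.

Applied to this step, the rule turns -26.9 kcal/mol into -30.1 kcal/mol (less 3.2 kcal/mol), where ωB97M-V/def2-TZVP gives -30.7 kcal/mol, a gap of 0.6 kcal/mol, inside the margin.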